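Question: how high is the barrier for the ring closure of `N[CH:8]=[O:3]` with `N/[CH:4]=[CH:5]\N` to `NC1OC(N)C1N`, and how does that number move when the level of theory is changed?

At the saddle point the reacting atoms C8, O3, C4 and C5 form a ring of four atoms. The drawn structures say what happens in it. In `N[CH:8]=[O:3]` the carbon C8 carries an amino group and a double bond to O3. In `N/[CH:4]=[CH:5]\N` the carbons C4 and C5 are joined by a double bond, and each carries an amino group. In the product `N[CH:8]1[O:3][CH:4](N)[CH:5]1N` two bonds are new: C8-C5 forms and O3-C4 forms. C8-O3 drops to a single bond, and C5-C4 drops to a single bond. Two molecules become one, and four bonds change in the same step.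

What does the climb to this saddle point cost? An energy needs a convention, stated once: barriers are counted from the separated molecules; unless something else is named they are given in electronic energy, in the gas phase, at B3LYP-D3(BJ)/def2-SVP. The saddle point and the minima on both sides were optimised at that level, and every other level named below is a single point on those structures. For the climb the calculation gives a barrier of 40.1 kcal/mol in electronic energy above the separated molecules at B3LYP-D3(BJ)/def2-SVP in the gas phase.

What remains of this number when the same functional is taken bare of its dispersion term? The calculation gives a barrier of 45.1 kcal/mol in electronic energy above the separated molecules at B3LYP/def2-SVP//B3LYP-D3(BJ)/def2-SVP in the gas phase. As for the term itself, at B3LYP-D3(BJ)/def2-SVP, in electronic energy, the D3(BJ) dispersion term lowers the barrier, counted from the separated molecules, by 5.0 kcal/mol.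

What do the two other functionals, each with its own basis set, give? With the next functional the calculation yields a barrier of 42.1 kcal/mol in electronic energy above the separated molecules at M06-2X/def2-TZVP//B3LYP-D3(BJ)/def2-SVP in the gas phase. Against the level of the geometry, going from B3LYP-D3(BJ)/def2-SVP to M06-2X/def2-TZVP//B3LYP-D3(BJ)/def2-SVP, in electronic energy in the gas phase, raises the barrier, counted from the separated molecules, by 2.0 kcal/mol. With the remaining functional the calculation yields a barrier of 41.0 kcal/mol in electronic energy above the separated molecules at ωB97M-V/def2-TZVP//B3LYP-D3(BJ)/def2-SVP in the gas phase. Here, going from B3LYP-D3(BJ)/def2-SVP to ωB97M-V/def2-TZVP//B3LYP-D3(BJ)/def2-SVP, in electronic energy in the gas phase, moves the barrier, counted from the separated molecules, by 0.9 kcal/mol, which counts as about the same.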